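Question: in the step `C[C:5](=O)[OH:9].N[C:4](N)=[N:7]O>>C[C:5](=O)[N:7](O)[C:4](N)(N)[OH:9]`, which bonds change between the labelled atoms, and how high is its barrier?

In acetic acid, the carbonyl carbon C5 carries a methyl group, a doubly bonded oxygen and the hydroxyl oxygen O9. In hydroxyguanidine, C4 carries two amino groups and a double bond to N7, and N7 carries a hydroxyl group. The steps of one class all share one pattern of changing bonds between the same elements; in this step a carbon-nitrogen bond forms, a carbon-oxygen bond forms, a carbon-oxygen bond breaks and a carbon-nitrogen double bond becomes a single bond; the members are steps that start from two molecules, taken from a public data set and computed anew. The sorting looks at the changing bonds and at which of them share an atom, at nothing beyond in the molecules; the members hold up to 10 non-hydrogen atoms.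

Four atoms react: C5 and O9 of the acid, C4 and N7 of the hydroxyguanidine. On C5, N7 replaces O9: C5-O9 breaks and C5-N7 forms. On C4, the hydroxyl oxygen of the acid adds to the carbon of the double bond: O9-C4 forms and C4-N7 drops to a single bond. At the saddle point, C5, N7, C4 and O9 form a ring of four atoms. The two reactants end as one molecule, and nothing is split off. In the product, N7 bears an acetyl group through C5, as well as C4 and its hydroxyl group. C4 now bears four single bonds, to the two amino groups, to N7 and to the hydroxyl group O9.

Measured from the separated molecules, the two barriers share one level, B3LYP-D3(BJ)/def2-SVP, which also gave geometries and harmonic frequencies; each gas counts as ideal, 1 atm, 298.15 K; in this class two molecules meet at the saddle point. To reach a free energy of activation the electronic barrier is corrected for zero-point energy, for thermal enthalpy and, through minus the temperature times its change, for entropy. In free energy the barrier of this step reads 47.3 kcal/mol, in electronic energy 33.4 kcal/mol: they differ by the correction, +13.9 kcal/mol. +14.6 kcal/mol is the entropy term by itself: where two molecules moved and turned freely, one unit does so at the saddle point, and the rest has become vibration. Four in five of 65 counted steps of the class show a correction from +10.7 kcal/mol to +14.0 kcal/mol, median +12.3 kcal/mol; this step's correction lies inside that range. A margin of 1.7 kcal/mol around the electronic barrier plus 12.3 kcal/mol took in at least four in five of these steps: keep it for a further step. This step's own sum, 45.7 kcal/mol, misses the computed 47.3 kcal/mol by 1.6 kcal/mol: inside the margin.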